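`COC/[CH:8]=[S+:4]/[O-:5].C[C:9]#[C:6]Br`

Five atoms, C8, S4, O5, C6 and C9, make up the ring in which the bonds change in `COC/[CH:8]=[S+:4]/[O-:5].C[C:9]#[C:6]Br>>COC[C@@H:8]1[S:4][O:5][C:6](Br)=[C:9]1C`. As drawn, from left to right, this step is a 1,3-dipolar cycloaddition of a sulfine (a thiocarbonyl oxide) to an alkyne. The sulfine `COC/[CH:8]=[S+:4]/[O-:5]` carries a methoxymethyl group on C8, and C8 is joined by a double bond to S4. S4 bears the formal positive charge, and O5, bonded to S4, bears the formal negative charge. The alkyne `C[C:9]#[C:6]Br` holds a methyl group on C9 and a bromine atom on C6, with a triple bond between these two carbons. On the right of the arrow stands `COC[C@@H:8]1[S:4][O:5][C:6](Br)=[C:9]1C`, in which C8, S4, O5, C6 and C9 are linked in a ring of five atoms that carries no formal charge. Comparing the two sides, C8 is now bonded to C9 and O5 to C6, so two bonds form: C8-C9 and O5-C6. C8-S4 drops to a single bond. The bond C9-C6 is drawn double in the ring, with the bromine atom still on C6 and the methyl group still on C9. C8 keeps the methoxymethyl group and a hydrogen atom.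

The drawing leaves the energy of this change open, and also the place of the transition state on the path. Energies and bond orders enter from here on. Energies are given in electronic energy at B3LYP-D3(BJ)/def2-SVP in the gas phase, unless something else is named, and a barrier is counted from the complex of the two partners. The bond orders are of Wiberg's kind, in the IAO basis and the charges are IAO charges. How high is the barrier to forming C8-C9 and O5-C6? The calculation gives a barrier of 22.0 kcal/mol in electronic energy above the complex of the two partners at B3LYP-D3(BJ)/def2-SVP in the gas phase. Beside it stands a barrier of 30.8 kcal/mol in electronic energy above the complex of the two partners at ωB97M-V/def2-TZVP//B3LYP-D3(BJ)/def2-SVP in the gas phase. Where does the transition state lie? The transition state lies at 36% of the stretch of the path in which the bonds change. Judged by how far the bond changes have come, the transition state is early. Along the path the bonds change in one stage. The contacts to read there are C8-C9 and O5-C6: at 36% of the stretch of the path in which the bonds change the electronic energy at B3LYP-D3(BJ)/def2-SVP in the gas phase is 22.0 kcal/mol above the complex of the two partners, with C8-C9 at 2.28 Å (bond order 0.31), O5-C6 at 2.21 Å (0.26). The next point to read concerns the same two bonds, C8-C9 and O5-C6: at 73% of that stretch the energy is -5.2 kcal/mol, with C8-C9 at 1.83 Å (bond order 0.81), O5-C6 at 1.78 Å (0.74). The point at 73% of that stretch is not the path's end: its energy stands 55.0 kcal/mol above the minimum at the product end of the path. The step as a whole comes out with a reaction energy of -60.2 kcal/mol in electronic energy between the minima at the two ends of the path at B3LYP-D3(BJ)/def2-SVP in the gas phase. A basis as small as def2-SVP describes oxidised sulfur poorly. This step's reaction energy is better taken from ωB97M-V/def2-TZVP, which on the same geometries gives -50.2 kcal/mol.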